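`O=[C:8]1[CH2:3][C@H:9](c2ccc(Br)cc2)[O:2]1>>O=[C:8]=[O:2].Brc1ccc([CH:9]=[CH2:3])cc1`
`CN(C)C(=O)[C@H:9]1[CH2:3][C:8](=O)[O:2]1>>CN(C)C(=O)[CH:9]=[CH2:3].O=[C:8]=[O:2]`

As drawn, from left to right, either reaction is a loss of carbon dioxide from a beta-lactone ([2+2] cycloreversion to an alkene).

The single change between the two structures is the group on C9: a 4-bromophenyl ring in the 4-bromophenyl member, a dimethylcarbamoyl group in the dimethylcarbamoyl member. Everything else in the two reactants is the same. Each reactant is a four-membered cyclic ester. Going round the ring: C8 is the carbonyl carbon and bears the exocyclic oxygen; C3 is a methylene carbon; C9 has one hydrogen and the varied group; O2 is the ring oxygen, joined back to C8.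

Both members make the same drawn change. C3-C8 breaks and C9-O2 breaks. C3-C9 rises to a double bond, and O2-C8 rises to a double bond. The varied group sits directly on a reacting atom: C9 gives up its bond to O2. In the 4-bromophenyl member, C9 is bonded to a carbon of the benzene ring, with bromine para to that carbon. In the dimethylcarbamoyl member, C9 is bonded to the amide carbonyl carbon, whose nitrogen bears two methyl groups.

Products: carbon dioxide in both members, made of C8, O2 and the exocyclic oxygen, and an alkene with C3 as its methylene end and C9 as the carbon carrying the varied group.

Which barrier is the lower is said only for gaps over 1.0 kcal/mol; the zero of both barriers is the reactant at its lowest located minimum; the numbers compared are electronic energies in the gas phase; one set of geometries, from B3LYP-D3(BJ)/def2-SVP, serves both levels.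

At B3LYP-D3(BJ)/def2-SVP, the 4-bromophenyl member has a barrier of 32.0 kcal/mol and the dimethylcarbamoyl member one of 38.4 kcal/mol; the 4-bromophenyl member's is the lower by 6.4 kcal/mol.

At B3LYP-D3(BJ)/def2-TZVP the calculation gives 28.2 kcal/mol for the 4-bromophenyl member and 35.8 kcal/mol for the dimethylcarbamoyl member; the 4-bromophenyl member's is the lower by 7.6 kcal/mol.

The change from B3LYP-D3(BJ)/def2-SVP to B3LYP-D3(BJ)/def2-TZVP moves the 4-bromophenyl member's barrier by -3.8 kcal/mol and the dimethylcarbamoyl member's by -2.6 kcal/mol; with its sign, as the dimethylcarbamoyl member's barrier less the 4-bromophenyl member's, the gap reads +6.4 kcal/mol and then +7.6 kcal/mol: a move of 1.2 kcal/mol.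

Across 196 counted pairs of 106 reactions in this class, barriers move by 3.4 kcal/mol in the median, gaps by 0.5 kcal/mol, each taken without its sign; in eight of ten pairs the gap moves by 1.0 kcal/mol at most; counted over the 151 pairs whose gap is called at B3LYP-D3(BJ)/def2-SVP: the same order at B3LYP-D3(BJ)/def2-TZVP in 140, the other order in none, too close to call in 11; this pair is one of those counted.

Should a further pair of this class come up, take the gap at B3LYP-D3(BJ)/def2-SVP as the estimate of the gap at B3LYP-D3(BJ)/def2-TZVP, usually to within 1.0 kcal/mol; a barrier by itself moves by 3.4 kcal/mol in the median, at least twice as far as a gap (0.5 kcal/mol); none of these numbers says how accurate either level is.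

For this pair the gap's move is 1.2 kcal/mol: beyond the 1.0 kcal/mol of eight in ten; the order of the two holds, with the 4-bromophenyl member the lower at B3LYP-D3(BJ)/def2-SVP as at B3LYP-D3(BJ)/def2-TZVP.

How often such an estimate holds was counted on some computed cases of the class; for further cases it may hold less often.

On the same geometries the more reliable ωB97M-V/def2-TZVP gives barriers of 39.2 kcal/mol for the 4-bromophenyl member and 44.5 kcal/mol for the dimethylcarbamoyl member.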